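`FC(F)(F)c1ccc(/[CH:8]=[CH:1]/[CH2:3][B:5]2OCCO2)cc1`

A benzene ring with a trifluoromethyl group in the para position sits on C8, and a boron atom held in a five-membered ring sits at the other end of a three-carbon chain; the step is drawn as `FC(F)(F)c1ccc(/[CH:8]=[CH:1]/[CH2:3][B:5]2OCCO2)cc1>>FC(F)(F)c1ccc([C@H:8]([CH:1]=[CH2:3])[B:5]2OCCO2)cc1`. The step drawn here, read from left to right, is a 1,3-borotropic shift of an allylboron compound. The reactant `FC(F)(F)c1ccc(/[CH:8]=[CH:1]/[CH2:3][B:5]2OCCO2)cc1` is a neutral molecule whose chain runs C8, C1, C3 from the benzene ring to boron. C8 bears the aryl group and one hydrogen, and a double bond, drawn trans, joins it to C1. C1 bears one hydrogen and is joined by a single bond to C3. C3 is a methylene carbon, and its second carbon-free neighbour of note is B5, reached by a single bond. B5 has three bonds as drawn: one to C3 and one to each of two oxygen atoms. These two oxygen atoms belong to the five-membered ring, and a two-carbon bridge links them. The trifluoromethyl group stands across the benzene ring from C8. Four bonds change in this step, all among the labelled atoms. B5-C3 breaks, and B5-C8 forms as a new bond. C3-C1 rises to a double bond, and C1-C8 drops to a single bond. In the product `[CH2:3]=[CH:1][C@H:8]([B:5]1OCCO1)c1ccc(C(F)(F)F)cc1`, C8 bears boron, hydrogen, the aryl group and C1, and it is a stereocentre drawn with one configuration. C1 and C3 make up a vinyl group with C3 as its methylene end. Both barriers are electronic energies in the gas phase, counted from the reactant at its lowest located minimum, on geometries from B3LYP-D3(BJ)/def2-SVP. The barrier of this step: 38.8 kcal/mol at M06-2X/def2-TZVP; 40.4 kcal/mol at ωB97M-V/def2-TZVP; the move, +1.6 kcal/mol. In its class, 49 steps computed alike, the same change comes to +1.6 kcal/mol in the median and to between +1.3 kcal/mol and +1.7 kcal/mol in eight of ten: this step lies inside that span. For a next step of this class computed alike: add the class's median to the barrier at M06-2X/def2-TZVP and allow for 0.3 kcal/mol: in eight of ten or more of these steps the sum lay that near the barrier at ωB97M-V/def2-TZVP. On this step itself 38.8 kcal/mol with the median added gives 40.4 kcal/mol, 0.0 kcal/mol from the 40.4 kcal/mol at ωB97M-V/def2-TZVP: within that allowance; with nothing added the two barriers lie 1.6 kcal/mol apart; this step is itself among the 49 steps counted.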